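`C[c:7]1[c:3](C)[nH][nH:6][c:2]1=[O:9]`

The two substrates differ in one group only: the substituent on C3 is a methyl group in `C[c:3]1[nH][nH:6][c:2](=[O:9])[c:7]1C` and an amino group in `C[c:7]1[c:3](N)[nH][nH:6][c:2]1=[O:9]`. Everything else in the five-membered ring is retained, including the methyl group on C7 and the carbonyl at C2. The step itself reads `C[c:7]1[c:3](C)[nH][nH:6][c:2]1=[O:9]>>C[C:7]([C:3]1(C)N[NH:6]1)=[C:2]=[O:9]` for the methyl member, and the amino member is drawn in the corresponding way, ending at `CC(=C=O)C1(N)NN1`.

Where does the varied group sit relative to the reacting atoms? It stands directly on C3. In the drawn structures N6-C3 forms and N6-C2 breaks, and the reacting atoms N6, C2, C7 and C3 make up a ring of four atoms at the transition state. The product carries a three-membered ring with two nitrogen atoms, closed at C3, beside a ketene unit built from C7, C2 and O9. The exchanged group is thus attached to an atom that receives a new bond.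

Several questions are open at this point. How high is the climb for a ring contraction of this kind, and what does the exchange on C3 do to it? Does the bond made at C3 keep its place relative to the bond broken at C2? Where does charge collect on the reacting atoms?

For the energies, the level is ωB97M-V/def2-TZVP//B3LYP-D3(BJ)/def2-SVP in the gas phase and the energies are given in electronic energy, unless something else is named; a barrier is counted from the minimum at the reactant end of the path. The calculation finds that going from the methyl member to the amino member lowers the barrier in electronic energy above the minimum at the reactant end of the path at ωB97M-V/def2-TZVP//B3LYP-D3(BJ)/def2-SVP in the gas phase by 11.2 kcal/mol, from 93.5 kcal/mol to 82.3 kcal/mol.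

The transition states can then be inspected one member at a time; charges are IAO charges and bond orders are Wiberg bond orders in the IAO basis, at B3LYP-D3(BJ)/def2-SVP. The bond to ask about at the outset is the one made at the substituted carbon, N6-C3, set against its partner N6-C2. According to the calculation, N6-C2 is further along than N6-C3 at the transition state of the methyl member, and at the transition state of the amino member, N6-C2 is further along than N6-C3. Regarding position along the path, the transition state is late in both members. For the two bonds averaged, the calculation gives that the mean share of their change in bond order that the two forming and breaking bonds have made at the transition state of the amino member, 62%, is smaller than that at the transition state of the methyl member, 68%. How evenly do the bonds change? Here the synchronicity at the transition state of the amino member, 0.64, is smaller than that at the transition state of the methyl member, 0.71.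

The charges on the reacting atoms come next, starting at the carbon that bears the varied group. The calculation gives that the charge on C3 at the transition state of the methyl member, 0.29 e, is more negative than that at the transition state of the amino member, 0.36 e. At the migrating nitrogen, the charge on N6 at the transition state of the amino member, -0.56 e, is more negative than that at the transition state of the methyl member, -0.52 e. At the carbon that N6 leaves, the charge on C2 at the transition state of the methyl member, 0.43 e, and that at the transition state of the amino member, 0.42 e, are about the same.

What remains is where the step ends. The calculation gives that the reaction energy in electronic energy between the minima at the two ends of the path at ωB97M-V/def2-TZVP//B3LYP-D3(BJ)/def2-SVP in the gas phase for the amino member, 53.4 kcal/mol, is higher than that for the methyl member, 51.1 kcal/mol.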